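`CC[C:2](=[O:1])/[C:8](c1ncco1)=[C:9](/C)[O:5][C:7](C)=O`

In the reactant, C8 carries an oxazole ring and stands between two carbons: C2, which bears an ethyl group and the ketone oxygen O1, and C9, which bears a methyl group and O5. O5 is the ester oxygen of an acetyl group whose carbonyl carbon is C7. The reaction as drawn is `CC[C:2](=[O:1])/[C:8](c1ncco1)=[C:9](/C)[O:5][C:7](C)=O>>CC/[C:2]([O:1][C:7](C)=O)=[C:8](\c1ncco1)[C:9](C)=[O:5]`. The step drawn here, read from left to right, is a 1,5-shift of an acyl group between the two oxygens of an enol ester of a 1,3-dicarbonyl compound. The bond O1-C7 forms and the bond O5-C7 breaks, so the acetyl group ends on O1 and O5 becomes a ketone oxygen. In the drawing, C2-C8 rises to a double bond, and O1-C2 and C8-C9 drop to single bonds.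

The forecaster reasoned that O1 would attack C7 as O5-C7 lengthened, through a cyclic transition structure with a roughly tetrahedral C7. It thought that a ketone oxygen would push only weakly on C7. The forecaster expected the preorganised cyclic geometry and the conjugation kept along the path to lower the cost. The forecaster judged the two sides to be nearly mirror images, and it expected the double bond of the product, which it mistook for the more substituted one, to place that side slightly below the reactant; in fact the enol double bond is tetrasubstituted in both molecules.

For what follows, barriers are counted from the reactant at its lowest located minimum; unless something else is named they are given in electronic energy, in the gas phase, at ωB97M-V/def2-TZVP//B3LYP-D3(BJ)/def2-SVP. The calculation places the saddle point at a barrier of 12.7 kcal/mol in electronic energy above the reactant at its lowest located minimum at ωB97M-V/def2-TZVP//B3LYP-D3(BJ)/def2-SVP in the gas phase. The blind forecast of 22.0 kcal/mol for the barrier in electronic energy above the reactant at its lowest located minimum at ωB97M-V/def2-TZVP//B3LYP-D3(BJ)/def2-SVP in the gas phase lies 9.3 kcal/mol over the calculated value.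

The first correction is vibrational, and the saddle point now stands at a barrier of 12.7 kcal/mol in electronic energy with zero-point energy above the reactant at its lowest located minimum at ωB97M-V/def2-TZVP//B3LYP-D3(BJ)/def2-SVP in the gas phase. The next kind of energy brings a barrier of 12.0 kcal/mol in enthalpy above the reactant at its lowest located minimum at ωB97M-V/def2-TZVP//B3LYP-D3(BJ)/def2-SVP in the gas phase. The free energy of activation is the free-energy difference between the transition state and the reactant at a given temperature and standard state, the quantity that enters the rate constant of transition-state theory. The harmonic treatment yields a barrier of 14.3 kcal/mol in free energy (harmonic, 1 atm) above the reactant at its lowest located minimum at ωB97M-V/def2-TZVP//B3LYP-D3(BJ)/def2-SVP in the gas phase. Treating the low modes separately yields a barrier of 13.7 kcal/mol in free energy (low modes after Grimme, 1 atm) above the reactant at its lowest located minimum at ωB97M-V/def2-TZVP//B3LYP-D3(BJ)/def2-SVP in the gas phase. A change of standard state comes next, and the harmonic figure reads a barrier of 14.3 kcal/mol in free energy (harmonic, 1 M) above the reactant at its lowest located minimum at ωB97M-V/def2-TZVP//B3LYP-D3(BJ)/def2-SVP in the gas phase. With the low modes treated separately, the same change brings a barrier of 13.7 kcal/mol in free energy (low modes after Grimme, 1 M) above the reactant at its lowest located minimum at ωB97M-V/def2-TZVP//B3LYP-D3(BJ)/def2-SVP in the gas phase.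

The starting point of the count can move as well. Counting from the end of the path itself brings a barrier of 11.9 kcal/mol in electronic energy above the minimum at the reactant end of the path at ωB97M-V/def2-TZVP//B3LYP-D3(BJ)/def2-SVP in the gas phase.

The step ends at the isomeric enol ester. It has a -0.7 kcal/mol reaction energy in electronic energy between the minima at the two ends of the path at ωB97M-V/def2-TZVP//B3LYP-D3(BJ)/def2-SVP in the gas phase. The geometry method gives a -0.4 kcal/mol reaction energy in electronic energy between the minima at the two ends of the path at B3LYP-D3(BJ)/def2-SVP in the gas phase. The step shows a 0.1 kcal/mol reaction energy in electronic energy between the separate, relaxed molecules of the two sides at ωB97M-V/def2-TZVP//B3LYP-D3(BJ)/def2-SVP in the gas phase. On the balance of the two sides, the blind forecast of -1.0 kcal/mol for the reaction energy in electronic energy between the separate, relaxed molecules of the two sides at ωB97M-V/def2-TZVP//B3LYP-D3(BJ)/def2-SVP in the gas phase lies 1.1 kcal/mol under the calculated value and counts as a hit.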